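Take the reaction as drawn: `Brc1ccc(/[CH:8]=[CH:3]/[CH2:7][O:6][C:5]#[N:1])cc1>>Brc1ccc([C@@H:8]([N:1]=[C:5]=[O:6])[CH:3]=[CH2:7])cc1`. What stands on the reacting atoms? Start at C8. It carries one hydrogen and a phenyl ring with bromine at the para position, and that ring stays on C8 on both sides of the arrow. The bromine is bonded to a ring carbon and to none of the reacting atoms. Now go next door: what does C3 carry? One hydrogen, and beyond that just its two carbon neighbours, C8 and C7. C7 is a methylene carbon with two hydrogens, and it is joined to O6. O6 in turn holds the cyano group, made up of C5 and N1. The atom between the carbon chain and that cyano group is oxygen, so the left-hand molecule is a cyanate, and the right-hand molecule is an isocyanate.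

As drawn, from left to right, this step is a [3,3]-sigmatropic rearrangement of an allylic cyanate or thiocyanate to an isocyanate or isothiocyanate.

What happens, bond by bond? N1 is the end of the cyano group, and C8 is the carbon that bears the aryl ring. N1-C8 forms. O6-C7 breaks. That makes one bond formed and one bond broken, and you can read four changes of order off the drawings as well. C5-O6 rises to a double bond. N1-C5 drops from a triple to a double bond. C7-C3 rises to a double bond. C3-C8 drops to a single bond.

And what do you hold on the right-hand side? C8 now carries four different groups: its hydrogen, the bromophenyl ring, N1 and C3. That makes C8 a stereocentre, drawn with one configuration. The chain of N1, C5 and O6 is now the isocyanate group on C8, and C3 and C7 make up a vinyl group whose end is a methylene carbon. Which atoms take part at the saddle point? Six of them, N1, C5, O6, C7, C3 and C8, and there they form a ring of six atoms.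

At B3LYP-D3(BJ)/def2-SVP in the gas phase: electronic energies, counted from the minimum at the reactant end of the path; a bond's progress is the share made of its change in Wiberg bond order between the path's two ends. This step's barrier is 13.0 kcal/mol and its reaction energy -25.6 kcal/mol. The saddle point in numbers: N1-C8 2.52 Å (bond order 0.15) and O6-C7 2.10 Å (bond order 0.30). 40%: so far, on the mean, the two forming and breaking bonds have come at the saddle point; over 162 steps of the class, computed alike, the median is 38%, and the middle eight tenths run from 34% to 41%: this step lies at the upper edge of that span. Cut in two at their median reaction energy, -29.8 kcal/mol, these steps part so: the more downhill half has its saddle points at a median of 36%, the other half at 40%: in this class the bonds have come less far at the saddle points of the more downhill steps; this step is of the less downhill half. Beside two other classes computed alike, from the most downhill on, each with its median reaction energy and the median of how far the bonds have come at its saddle points: a 1,3-dipolar cycloaddition of a nitrile sulfide to an alkyne, 205 steps: -75.4 kcal/mol, 18%; this step's class, 162 steps: -29.8 kcal/mol, 38%; a Diels-Alder reaction of an azine with an alkene, 210 steps: -7.0 kcal/mol, 42%. At the more reliable ωB97M-V/def2-TZVP the median reaction energy for the 1,3-dipolar cycloaddition of a nitrile sulfide to an alkyne would be about -83 kcal/mol in place of -75.4 kcal/mol. At ωB97M-V/def2-TZVP the median reaction energy for the Diels-Alder reaction of an azine with an alkene would be about -13 kcal/mol in place of -7.0 kcal/mol.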